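Look at the two chain carbons in `CC(C)(C)[C@@H:4]([F:1])[CH2:3][SiH3:9]>>CC(C)(C)[CH:4]=[CH2:3].[F:1][SiH3:9]`, and at what sits on each of them. C4 bears F1, one hydrogen and a tert-butyl group, whose central carbon carries three methyl groups. Its neighbour C3 is a methylene carbon, and it bears the silyl group, with Si9 holding three hydrogens. As drawn, from left to right, this step is a four-centre beta-elimination of a 2-substituted ethylsilane.

What do you have on the left? One neutral molecule, with a stereocentre at C4 as drawn, and with fluorine and silicon on adjacent carbons. And on the right? Two neutral molecules, and you can read the changes off the labels. Which bonds break? Two of them: C4-F1, which takes the fluorine off the carbon chain, and Si9-C3, which takes the silicon off it. Which bond forms? One, Si9-F1, between two atoms that share no bond on the left. C3-C4 rises to a double bond in the same step. What stays untouched? Every carbon-hydrogen bond, every silicon-hydrogen bond, and the whole tert-butyl group with its link to C4.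

What is new on the right is that double bond, with the tert-butyl group and one hydrogen on C4 and two hydrogens on C3, and a second molecule in which Si9 bears F1 and three hydrogens. The alkene has no stereocentre.

The geometries come from B3LYP-D3(BJ)/def2-SVP; the barriers, electronic energies in the gas phase, count from the reactant at its lowest located minimum. At B3LYP-D3(BJ)/def2-SVP this step's barrier is 32.2 kcal/mol, at B3LYP-D3(BJ)/def2-TZVP 27.7 kcal/mol: a move by -4.5 kcal/mol. Eight of ten of the 78 steps of its class computed alike show a move between -4.2 kcal/mol and -1.9 kcal/mol, with a median of -2.3 kcal/mol: this step lies under the lower end of that span. The barrier at B3LYP-D3(BJ)/def2-SVP with the class's median added came within 1.9 kcal/mol of the barrier at B3LYP-D3(BJ)/def2-TZVP in eight of ten or more of these steps: allow for as much on a next step of the class. For this step the sum did not come within the allowance: 29.9 kcal/mol, 2.2 kcal/mol from its barrier at B3LYP-D3(BJ)/def2-TZVP; without the median added the miss is 4.5 kcal/mol; this step is itself among the 78 steps counted.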